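Put yourself where the forecaster stood. It could see the two structures, the bonds that change, the level and the medium, and it could see no number from any calculation: no energy, no length, no bond order. Here is the drawing you have in front of you: `C[N+:8](=[CH2:2])[N-:9]C(=O)c1ccccc1.C[C:1]#[CH:3]>>C[N:8]1[CH2:2][CH:3]=[C:1](C)[N:9]1C(=O)c1ccccc1`. As drawn, from left to right, this step is a 1,3-dipolar cycloaddition of an azomethine imine to an alkyne. Partner A is `[CH2:2]=[N+:8](C)[N-:9]C(=O)c1ccccc1`, which bears C2, N8 and N9, and partner B is `[CH:3]#[C:1]C`, which bears C1 and C3.

Read the drawing atom by atom. In partner A, N8 carries a methyl group and a positive formal charge, and it stands between the methylene end C2 and N9. N9 carries a negative formal charge and a benzoyl group. In partner B, C3 is the terminal carbon of the triple bond and C1 carries the methyl group. Two bonds form, C2-C3 and N9-C1. The product has a five-membered ring that holds both nitrogens. In the drawn product, C2-N8 is a single bond and a double bond joins C1 and C3.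

What would you do with that? You would start with the two ends of partner A. The forecaster reasoned that C2 would be the softer end, and mistook it for the more nucleophilic end, which in an azomethine imine is the terminal nitrogen, here N9. It expected C2 to meet the open terminal carbon C3. The forecaster expected N9 to be a sluggish partner because the benzoyl group would pull its lone pair away, and it reasoned that N9 would also have to reach the methyl-bearing C1. The forecaster concluded that C2-C3 should be clearly the shorter forming bond at the transition state.

And the barrier? The forecaster thought that the acyl group should damp the dipole. It reasoned that the linear triple bond would resist the distortion that the forming bonds demand. It also expected a large penalty in free energy for two separate molecules coming together. The forecaster inferred a figure for the barrier from these points. It concluded that bond formation should be substantial but incomplete at the transition state, and that the transition state would be central. It guessed a length for each forming bond as well.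

Now open the calculation, and begin with the geometry. The optimised structure has a C2-C3 distance of 2.12 Å at the transition state. The forecast of 2.20 Å for C2-C3 turned out 0.08 Å too long, which counts as a hit. Turn to the other forming bond, and you meet an N9-C1 distance of 2.51 Å. The forecast of 2.45 Å for N9-C1 turned out 0.06 Å too short, which counts as a hit. For comparison, the finished ring has a C2-C3 distance of 1.51 Å at the product end of the path and an N9-C1 distance of 1.42 Å.

Lengths leave one question open: how far have the bonds come? The charges are IAO charges and the bond orders are of Wiberg's kind, in the IAO basis, at B3LYP-D3(BJ)/def2-SVP. The forming bonds stand at C2-C3 with a bond order of 0.36 at the transition state and N9-C1 with a bond order of 0.19. The bonds of the two partners show C2-N8 with a bond order of 1.41 and C3-C1 with a bond order of 2.52. C2-C3 has made 35% of its change in bond order, and N9-C1 has made 18% of its change in bond order. The two forming bonds have made 26% of their change in bond order on average. The blind forecast that the transition state would be central does not hold: the transition state is early. Concerning the course of the step, along the path the bonds change in one stage.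

Which orbital pair stands closer? The gap from the HOMO of partner B to the LUMO of partner A at B3LYP-D3(BJ)/def2-SVP, 5.4 eV, is smaller than the gap from the HOMO of partner A to the LUMO of partner B at B3LYP-D3(BJ)/def2-SVP, 7.4 eV. What about the charge between the partners? Partner A has taken up 0.03 e of charge at the transition state, and partner B has given up 0.03 e of charge at the transition state.

Now for the energies. What follows is free energy (low modes after Grimme, 1 M) at ωB97M-V/def2-TZVP on geometries from B3LYP-D3(BJ)/def2-SVP in the gas phase, with each barrier counted from the separated molecules, wherever nothing else is named. You pay for distortion at the start: it takes 14.7 kcal/mol of electronic energy to distort partner A into its transition-state shape at B3LYP-D3(BJ)/def2-SVP in the gas phase. Likewise it takes 9.3 kcal/mol of electronic energy to distort partner B into its transition-state shape at B3LYP-D3(BJ)/def2-SVP in the gas phase. Against these stands an electronic interaction energy of -15.8 kcal/mol between the two distorted partners at the transition state at B3LYP-D3(BJ)/def2-SVP in the gas phase. For the step as a whole, the calculation gives a reaction energy of -43.4 kcal/mol between the separate, relaxed molecules of the two sides, in free energy (low modes after Grimme, 1 M) at ωB97M-V/def2-TZVP//B3LYP-D3(BJ)/def2-SVP in the gas phase.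

So how high is the barrier? One figure is an 8.3 kcal/mol barrier above the separated molecules, in electronic energy at B3LYP-D3(BJ)/def2-SVP in the gas phase. Next stands a 24.7 kcal/mol barrier above the separated molecules, in free energy (low modes after Grimme, 1 M) at ωB97M-V/def2-TZVP//B3LYP-D3(BJ)/def2-SVP in the gas phase. The blind forecast of 27.0 kcal/mol for the barrier in free energy (low modes after Grimme, 1 M) above the separated molecules at ωB97M-V/def2-TZVP//B3LYP-D3(BJ)/def2-SVP in the gas phase turned out 2.3 kcal/mol too high.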